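Question: take the step `C[CH2:5][C:9](=O)[OH:2]>>C[CH3:5].O=[C:9]=[O:2]` through from the drawn structures to its transition state and its energies.

How does a carboxylic acid hand its own hydrogen to the carbon next to the carboxyl group while that same carbon lets the carboxyl carbon go?

Read the reactant `C[CH2:5][C:9](=O)[OH:2]` as drawn. C5 is a methylene carbon that bears a methyl group and is bonded to the carboxyl carbon C9. C9 carries a doubly bonded oxygen and the hydroxyl oxygen O2, and O2 carries H2. The products are ethane, `C[CH3:5]`, and carbon dioxide, `O=[C:9]=[O:2]`. Setting the two sides next to each other gives the list of changes. The bond C5-H2 forms. The bond O2-H2 breaks. The bond C5-C9 breaks. The bond C9-O2, single in the acid, rises to a double bond in carbon dioxide. The four atoms C5, C9, O2 and H2 are the reacting atoms, and at the transition state they form a ring of four atoms. Three things are open. How long are the three forming and breaking bonds at the saddle point? Does H2 sit with oxygen or with carbon there? How high is the barrier for a hydrogen handed over within so small a ring?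

The energies are electronic energies at B3LYP-D3/TZVP in the gas phase, each side as the set optimised it, each molecule on its own: the energies and the saddle point come from the RGD1 data set, which assigned the saddle point to this reaction with a trained classifier and reports no path followed from it at a DFT level. Ours are the bond orders (Wiberg, IAO basis) and the IAO charges, at B3LYP-D3(BJ)/def2-SVP on the set's geometries.

The optimised saddle point has 1.37 Å for C5-H2 and 1.31 Å for O2-H2 and 1.91 Å for C5-C9 at the transition state. The hydrogen is held between its two partners, and the bond orders say how it is shared: the calculation finds an O2-H2 bond order of 0.30 and a C5-H2 bond order of 0.34. Counted as shares of each bond's own change, O2-H2 has made 64% of its change in bond order, while C5-H2 has made 33% of its change in bond order. On the two bonds to hydrogen: at the transition state, O2-H2 is further along than C5-H2. For the carbon-carbon bond, C5-C9 has made 51% of its change in bond order at the transition state. The oxygen that gives up H2 is bound to C9 with a C9-O2 bond order of 1.41. As to which side the saddle point looks like, on average the three forming and breaking bonds stand at 50% of their change in bond order, and the transition state is central.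

Now the energies. Reaching this four-membered arrangement costs a 73.8 kcal/mol barrier above the reactant. Comparing ethane and carbon dioxide with the acid yields a reaction energy that comes to -6.8 kcal/mol. For the way back, the computed energies give a reverse barrier above the separate products that comes to 80.6 kcal/mol.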